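`CC[C:8]#[N+:6][N-:2]C.C1C[C:7](=[O:9])C1`

An ethyl group sits on C8 of `CC[C:8]#[N+:6][N-:2]C`, and a methyl group sits on N2 at the other end of the same three-atom chain, with N6 between them. In the partner, cyclobutanone, `C1C[C:7](=[O:9])C1`, the carbonyl carbon C7 is a member of a four-membered ring and carries two ring methylene groups, with O9 as the carbonyl oxygen. The product side shows one molecule, `CC[C:8]1=[N:6][N:2](C)[C:7]2(CCC2)[O:9]1`. The step drawn here, read from left to right, is a 1,3-dipolar cycloaddition of a nitrile imine to a carbonyl group.

In the nitrile imine, C8 is joined to N6 by a triple bond, N6 bears a formal positive charge and N2 a formal negative charge; the product carries no formal charge. Two bonds form: C8-O9 joins the ethyl-bearing carbon to the carbonyl oxygen, and N2-C7 joins the methyl-bearing nitrogen to the carbonyl carbon. No bond breaks. O9-C7 drops to a single bond, and C8-N6, triple in the reactant, is drawn as a double bond in the product. The new ring has five members: O9, C8, N6, N2 and C7. C7 is a member of this ring and of the four-membered ring, a spiro centre bonded to O9, N2 and two methylene carbons.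

Reaction energies are differences between the separate, relaxed molecules of the two sides; the comparison is of electronic energies in the gas phase; both levels are run on one set of geometries, from B3LYP-D3(BJ)/def2-SVP. The reaction energy of this step is -45.0 kcal/mol at B3LYP/def2-SVP, -52.1 kcal/mol at B3LYP-D3(BJ)/def2-SVP; that is a shift of -7.1 kcal/mol. In this class, with 67 steps counted, the same change of level shifts the reaction energy by -6.0 kcal/mol in the median, by -8.0 kcal/mol to -4.3 kcal/mol in eight of ten; this step is among those counted and lies inside that span. For a further step of this class, the class's rule gives that step's reaction energy at B3LYP-D3(BJ)/def2-SVP as the one at B3LYP/def2-SVP less 6.0 kcal/mol, usually to within 2.0 kcal/mol, that span's farthest reach from its median; such a margin covers the move from one level to the other and says nothing of the error left at the second. On this step: -45.0 kcal/mol less 6.0 kcal/mol gives -51.0 kcal/mol, against -52.1 kcal/mol at B3LYP-D3(BJ)/def2-SVP, a gap of 1.1 kcal/mol, inside the margin.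

How often such an estimate holds was counted on some computed cases of the class; for further cases it may hold less often.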